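Start with the structures as drawn: `C[Si](C)(C)Oc1c[c:4]2c(cc1F)[c:10]([C:2](=[O:9])[O-:3])[n:6][o:1]2>>C[Si](C)(C)Oc1c[c:4]([O-:1])c([C:10]#[N:6])cc1F.[C:2](=[O:9])=[O:3]`. What sits on the reacting atoms? C10 carries the carboxylate group through C2, and C2 holds O9 and O3, with the formal negative charge on O3. C10 is also bonded to N6, N6 to O1, and O1 to C4. The reactant has a five-membered ring fused to a benzene ring. On that benzene ring, a fluorine and a trimethylsilyloxy group stand on neighbouring carbons.

And on the right of the arrow? C2-C10 breaks and N6-O1 breaks. C2 leaves with O3 and O9 as carbon dioxide, C10 and N6 end up in a cyano group, and O1 stays on C4 with the formal negative charge.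

As drawn, from left to right, this step is a Kemp decarboxylation, in which a 1,2-benzisoxazole-3-carboxylate loses carbon dioxide as the N-O bond breaks, drawn as one step.

What is open here? How high is the climb to the saddle point? And does that figure stay the same when you change the kind of energy?

First, the convention: energies are given in electronic energy at ωB97M-V/def2-TZVP//B3LYP-D3(BJ)/ma-def2-SVP (with p functions on hydrogen) in a conductor-like polarizable continuum model of acetonitrile and a barrier is counted from the reactant at its lowest located minimum, unless something else is named; the geometries were optimised in that medium too.

Begin with the electronic energy, where the calculation finds a 28.6 kcal/mol barrier above the reactant at its lowest located minimum, in electronic energy at ωB97M-V/def2-TZVP//B3LYP-D3(BJ)/ma-def2-SVP (with p functions on hydrogen) in a conductor-like polarizable continuum model of acetonitrile. What happens when the vibrations enter? Include zero-point energy and you have a 25.6 kcal/mol barrier above the reactant at its lowest located minimum, in electronic energy with zero-point energy at ωB97M-V/def2-TZVP//B3LYP-D3(BJ)/ma-def2-SVP (with p functions on hydrogen) in a conductor-like polarizable continuum model of acetonitrile. For enthalpy, the step shows a 26.1 kcal/mol barrier above the reactant at its lowest located minimum, in enthalpy at ωB97M-V/def2-TZVP//B3LYP-D3(BJ)/ma-def2-SVP (with p functions on hydrogen) in a conductor-like polarizable continuum model of acetonitrile.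

And the free energy? The harmonic treatment yields a 25.1 kcal/mol barrier above the reactant at its lowest located minimum, in free energy (harmonic, 1 atm) at ωB97M-V/def2-TZVP//B3LYP-D3(BJ)/ma-def2-SVP (with p functions on hydrogen) in a conductor-like polarizable continuum model of acetonitrile. Treat the low modes after Grimme and you have a 25.3 kcal/mol barrier above the reactant at its lowest located minimum, in free energy (low modes after Grimme, 1 atm) at ωB97M-V/def2-TZVP//B3LYP-D3(BJ)/ma-def2-SVP (with p functions on hydrogen) in a conductor-like polarizable continuum model of acetonitrile.

One choice remains for you to make. For a dissolved species, the standard state of a free energy is the reference pressure or concentration at which that species is taken to be present. Pass to the concentration standard and the harmonic treatment yields a 25.1 kcal/mol barrier above the reactant at its lowest located minimum, in free energy (harmonic, 1 M) at ωB97M-V/def2-TZVP//B3LYP-D3(BJ)/ma-def2-SVP (with p functions on hydrogen) in a conductor-like polarizable continuum model of acetonitrile. The Grimme treatment of the low modes, on that same standard, yields a 25.3 kcal/mol barrier above the reactant at its lowest located minimum, in free energy (low modes after Grimme, 1 M) at ωB97M-V/def2-TZVP//B3LYP-D3(BJ)/ma-def2-SVP (with p functions on hydrogen) in a conductor-like polarizable continuum model of acetonitrile.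

Where does the step lead?

The path shows a reaction energy of -24.4 kcal/mol between the minima at the two ends of the path, in electronic energy at ωB97M-V/def2-TZVP//B3LYP-D3(BJ)/ma-def2-SVP (with p functions on hydrogen) in a conductor-like polarizable continuum model of acetonitrile.

The calculation also gives a reaction energy of -22.9 kcal/mol between the minima at the two ends of the path, in electronic energy at B3LYP-D3(BJ)/ma-def2-SVP (with p functions on hydrogen) in a conductor-like polarizable continuum model of acetonitrile.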